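`COC(=O)[C:6](C#N)=[N+:9]=[N-:2].CC(=O)[C:4](C)=[CH2:8]`

I start with the drawing. C6 is the carbon of the diazo unit, and it carries an ester group and a cyano group. N2 is the terminal nitrogen, joined to N9. In the other molecule C4 carries a methyl group and an acetyl group. C8 is a bare methylene end. I write the step out: `COC(=O)[C:6](C#N)=[N+:9]=[N-:2].CC(=O)[C:4](C)=[CH2:8]>>COC(=O)[C@@:6]1(C#N)[N:9]=[N:2][CH2:8][C@:4]1(C)C(C)=O`. The step drawn here, read from left to right, is a 1,3-dipolar cycloaddition of a diazo compound to an alkene. Two bonds form: C6-C4 and N2-C8. C6-N9 drops to a single bond, and so does C4-C8. The drawn product holds a ring of five atoms.

How hard should this be? The forecaster reasoned that the ester and cyano groups would pull electron density out of C6. It reasoned that the acetyl group would leave the alkene electron poor as well. The forecaster judged that two such partners would match poorly. It thought that the new bond would join two fully substituted carbons. The forecaster assumed that the ester and cyano groups would lose their conjugation with the diazo unit on the way up. It concluded that the barrier should stand well above that of a well-matched pair.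

And the energy of the whole step? The forecaster reasoned that turning a carbon-carbon pi bond and the diazo pi system into two new sigma bonds should release energy. It expected the stabilization of the diazo reactant by its two groups to eat into that gain. It expected the adjacent quaternary centres of the product to do the same. It expected the step to run downhill by less than it would for unsubstituted partners.

Now I commit to numbers. Unless something else is named, barriers are counted from the separated molecules and given in electronic energy, in the gas phase, at ωB97M-V/def2-TZVP//B3LYP-D3(BJ)/def2-SVP. The calculation arrives at a barrier that comes to 21.6 kcal/mol in electronic energy above the separated molecules at ωB97M-V/def2-TZVP//B3LYP-D3(BJ)/def2-SVP in the gas phase. On the climb itself, the blind forecast of 22.0 kcal/mol for the barrier in electronic energy above the separated molecules at ωB97M-V/def2-TZVP//B3LYP-D3(BJ)/def2-SVP in the gas phase proved 0.4 kcal/mol too high, which counts as a hit.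

Next I ask where the count starts. The two partners can also sit together in a complex. That zero yields a barrier that comes to 27.5 kcal/mol in electronic energy above the complex of the two partners at ωB97M-V/def2-TZVP//B3LYP-D3(BJ)/def2-SVP in the gas phase. Counted from the complex of the two partners the barrier in electronic energy at B3LYP-D3(BJ)/def2-SVP in the gas phase is 9.0 kcal/mol higher than counted from the separated molecules. One caution: in a basis of this size each partner borrows the other's basis functions once the two are close, which lowers the complex and the transition state by a few kcal/mol against the separated molecules (basis-set superposition).

Now I keep the structures and change the method. One set of structures, the saddle point and the minima on both sides as optimised at B3LYP-D3(BJ)/def2-SVP, gives a barrier in electronic energy above the separated molecules in the gas phase of 14.6 kcal/mol at B3LYP-D3(BJ)/def2-SVP, 18.0 kcal/mol at PBE0-D3(BJ)/def2-TZVP, 23.8 kcal/mol at ωB97X-D/def2-TZVP and 21.6 kcal/mol at ωB97M-V/def2-TZVP. I take the shifts one at a time. From B3LYP-D3(BJ)/def2-SVP to PBE0-D3(BJ)/def2-TZVP//B3LYP-D3(BJ)/def2-SVP the barrier, counted from the separated molecules, rises by 3.4 kcal/mol; both barriers are in electronic energy in the gas phase. Next, from B3LYP-D3(BJ)/def2-SVP to ωB97X-D/def2-TZVP//B3LYP-D3(BJ)/def2-SVP the barrier, counted from the separated molecules, rises by 9.2 kcal/mol; both barriers are in electronic energy in the gas phase.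

Last comes the medium. I try toluene first. Going from the gas phase to a conductor-like polarizable continuum model of toluene at B3LYP-D3(BJ)/def2-SVP, in electronic energy, moves the barrier, counted from the separated molecules, by 0.5 kcal/mol: the two values count as about the same. Going from the gas phase to the SMD (solvation model based on density) continuum model of toluene at B3LYP-D3(BJ)/def2-SVP, in electronic energy, moves the barrier, counted from the separated molecules, by 0.6 kcal/mol: the two values count as about the same. Then I try acetonitrile. Going from the gas phase to a conductor-like polarizable continuum model of acetonitrile at B3LYP-D3(BJ)/def2-SVP, in electronic energy, moves the barrier, counted from the separated molecules, by 0.8 kcal/mol: the two values count as about the same. Going from the gas phase to the SMD (solvation model based on density) continuum model of acetonitrile at B3LYP-D3(BJ)/def2-SVP, in electronic energy, moves the barrier, counted from the separated molecules, by 0.4 kcal/mol: the two values count as about the same.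

Where does the step lead? The path ends in a -17.2 kcal/mol reaction energy in electronic energy between the minima at the two ends of the path at ωB97M-V/def2-TZVP//B3LYP-D3(BJ)/def2-SVP in the gas phase. The geometry's method gives a -8.5 kcal/mol reaction energy in electronic energy between the minima at the two ends of the path at B3LYP-D3(BJ)/def2-SVP in the gas phase. The separate molecules yield a -23.2 kcal/mol reaction energy in electronic energy between the separate, relaxed molecules of the two sides at ωB97M-V/def2-TZVP//B3LYP-D3(BJ)/def2-SVP in the gas phase. The blind forecast of -28.0 kcal/mol for the reaction energy in electronic energy between the separate, relaxed molecules of the two sides at ωB97M-V/def2-TZVP//B3LYP-D3(BJ)/def2-SVP in the gas phase proved 4.8 kcal/mol too low.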